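`C=C[C:4]#[N+:3][O-:6].CO[C:8]1=[CH:1]CCC1=O`

Vinyl group on C4, methoxy group on C8: those are the two substituents sitting directly on reacting atoms. C4 belongs to the nitrile oxide `C=C[C:4]#[N+:3][O-:6]`. It is triply bonded to N3, and N3 carries O6, with a formal positive charge on N3 and a formal negative charge on O6. The vinyl group ends in a methylene and is attached to C4 through its other carbon.

The other molecule, `CO[C:8]1=[CH:1]CCC1=O`, is a cyclopentenone with a methoxy group on its double bond. The ring has five atoms: C8, C1, two methylenes and the carbonyl carbon. C8-C1 is the ring double bond. C8 holds the methoxy group, has no hydrogen and is bonded directly to the carbonyl carbon. C1 holds one hydrogen and is bonded to a ring methylene.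

In this one step, C4-C8 forms and O6-C1 forms, so the carbon end of the nitrile oxide goes to the methoxy-bearing carbon and its oxygen end goes to the carbon with the hydrogen. C8-C1 drops to a single bond and C4-N3 drops to a double bond. At the transition state, C4, N3, O6, C1 and C8 make up a ring of five atoms.

The product `C=C[C:4]1=[N:3][O:6][C@@H:1]2CCC(=O)[C@:8]12OC` is bicyclic: a five-membered isoxazoline ring fused to a cyclopentanone, the two rings sharing C8 and C1. The vinyl group stays on C4, now a ring carbon. The methoxy group stays on C8, which now carries four non-hydrogen neighbours: the methoxy oxygen, C4, C1 and the carbonyl carbon. C1 keeps its hydrogen and its ring methylene and now bears O6. The ketone is still there, right beside C8. The formal charges are gone, and C1 and C8 are drawn as stereocentres.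

A card of this reaction's class is counted over 31 reactions that we have computed ourselves, each with a path that joins its two ends; each is, as drawn, a 1,3-dipolar cycloaddition of a nitrile oxide to an alkene; all of them pair a nitrile oxide with a cyclic enone, come from parent structures in which the group on the nitrile oxide's carbon and the group on the double-bond carbon beside the carbonyl carbon of the cyclopentenone are varied, and have 13 to 17 non-hydrogen atoms in all. A barrier counts from the separated molecules; all energies are electronic, at ωB97M-V/def2-TZVP//B3LYP-D3(BJ)/def2-SVP in the gas phase. The card's barriers have a median of 11.9 kcal/mol; eight of ten lie between 7.8 kcal/mol and 14.8 kcal/mol. How far such an estimate carries, the members show: left out in turn and given the median of the others, they are missed by 2.2 kcal/mol on the mean; for 58% of them the estimate lies within two kcal/mol. Left out in its turn, this reaction is given 11.7 kcal/mol. The calculation gives a barrier of 14.7 kcal/mol. This barrier lies at the upper edge of the span in which eight of ten of the card's barriers lie. The estimate missed by 3.0 kcal/mol, too low; that is larger than the card's mean error of 2.2 kcal/mol. At the saddle point, C4-C8 measures 2.10 Å to 2.29 Å in eight of ten of the card's reactions, 2.20 Å by the card's estimate and 2.16 Å in the calculation; O6-C1 measures 2.11 Å to 2.58 Å in eight of ten of the card's reactions, 2.41 Å by the card's estimate and 2.17 Å in the calculation. By how far its bonds have changed, this is an early transition state.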